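On the left stand two molecules. In the alcohol `C[CH2:3][OH:4]`, C3 bears a methyl group, the hydrogen H3 and the oxygen O4, and O4 carries H4. In the ketone `N#Cc1cccc([C:9](C(F)F)=[O:7])c1`, C9 is double-bonded to O7 and bears a difluoromethyl group and a benzene ring with a cyano group on it. On the right stand `C[CH:3]=[O:4]` and `N#Cc1cccc([C@@H:9](C(F)F)[OH:7])c1`.

Which atoms have changed partners between the two sides? H3 sits on C3 on the left and on C9 on the right. H4 sits on O4 on the left and on O7 on the right. So H3-C9 and H4-O7 form, while H3-C3 and O4-H4 break. C3-O4 rises to a double bond, and C9-O7 drops to a single bond. As drawn, from left to right, this step is an uncatalysed transfer of two hydrogens from an alcohol to a carbonyl group.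

Where was the saddle point of this step found? It was optimised at B3LYP-D3(BJ)/def2-SVP, as were the minima on both sides, and every other level here is a single point on those geometries.

How high is the barrier at each level? What follows is electronic energy at B3LYP-D3(BJ)/def2-SVP in the gas phase, with each barrier counted from the separated molecules, wherever nothing else is named. On this footing the step has a barrier of 17.3 kcal/mol in electronic energy above the separated molecules at B3LYP-D3(BJ)/def2-SVP in the gas phase. The single point with another basis set yields a barrier of 21.1 kcal/mol in electronic energy above the separated molecules at B3LYP-D3(BJ)/6-31G(d)//B3LYP-D3(BJ)/def2-SVP in the gas phase. The single point that keeps this basis set and takes another functional yields a barrier of 24.2 kcal/mol in electronic energy above the separated molecules at M06-2X/6-31G(d)//B3LYP-D3(BJ)/def2-SVP in the gas phase.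

What separates the two sides of the arrow at each level? For the level of the optimisation, the step has a reaction energy that comes to -2.8 kcal/mol in electronic energy between the separate, relaxed molecules of the two sides at B3LYP-D3(BJ)/def2-SVP in the gas phase. The single point with another basis set yields a reaction energy that comes to -1.4 kcal/mol in electronic energy between the separate, relaxed molecules of the two sides at B3LYP-D3(BJ)/6-31G(d)//B3LYP-D3(BJ)/def2-SVP in the gas phase. The single point with another functional yields a reaction energy that comes to -3.0 kcal/mol in electronic energy between the separate, relaxed molecules of the two sides at M06-2X/6-31G(d)//B3LYP-D3(BJ)/def2-SVP in the gas phase.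

How far does each single point stand from the level of the optimisation, for this one saddle point? The basis set comes up for comparison here. Set against B3LYP-D3(BJ)/def2-SVP, B3LYP-D3(BJ)/6-31G(d)//B3LYP-D3(BJ)/def2-SVP raises the barrier, counted from the separated molecules, by 3.8 kcal/mol; both barriers are in electronic energy in the gas phase. The remaining single point is the one with the other functional. Set against B3LYP-D3(BJ)/def2-SVP, M06-2X/6-31G(d)//B3LYP-D3(BJ)/def2-SVP raises the barrier, counted from the separated molecules, by 6.9 kcal/mol; both barriers are in electronic energy in the gas phase.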